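`COC(=O)C[N+:7](=[CH2:3])[O-:9].CC/[CH:1]=[CH:5]/C=O>>CC[C@H:1]1[CH2:3][N:7](CC(=O)OC)[O:9][C@@H:5]1C=O`

`c1ccc([N+:7](=[CH2:3])[O-:9])cc1.CC/[CH:1]=[CH:5]/C=O>>CC[C@@H:1]1[CH2:3][N:7](c2ccccc2)[O:9][C@H:5]1C=O`

The two reactions shown share their class: either one, taken from left to right as drawn, is a 1,3-dipolar cycloaddition of a nitrone to an alkene.

The single change between the two reactions is the group on N7: the (methoxycarbonyl)methyl member carries a (methoxycarbonyl)methyl group there, the phenyl member a phenyl group. The left-hand side of each reaction holds two separate molecules. One is the nitrone, in which N7 bears a formal positive charge, is double-bonded to the methylene carbon C3 and is single-bonded to O9, which bears a formal negative charge. The other, identical in both members, is an alkene with a double bond between C1 and C5, an ethyl group on C1 and a formyl group on C5. The right-hand side of each reaction holds one molecule without formal charges, built on a five-membered ring that runs C1, C3, N7, O9, C5 and back to C1. Two bonds are new there: C3-C1 and O9-C5. C3-N7 drops to a single bond, and C1-C5 drops to a single bond. The formal charges on N7 and O9 are gone. The varied group stands directly on N7, an atom whose bonds change, on both sides of each reaction. Its attaching atom is a methylene carbon in the (methoxycarbonyl)methyl member and a ring carbon in the phenyl member. On the right-hand side, that carbon lies two bonds from C3 and O9 and three bonds from C1 and C5. In the (methoxycarbonyl)methyl member, the ester group lies further off, bonded to the methylene carbon.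

The four numbers rest on the structures optimised at B3LYP-D3(BJ)/def2-SVP; both reaction energies are defined alike: the difference between the separate, relaxed molecules of the two sides, with the left-hand side subtracted; reaction energies are ranked with their signs, the more negative being the lower, and not ranked at 1.0 kcal/mol or less apart; neither the kind of energy nor the medium changes: each number is an electronic reaction energy in the gas phase.

The (methoxycarbonyl)methyl member's reaction energy at M06-2X/def2-TZVP amounts to -31.5 kcal/mol, the phenyl member's to -33.1 kcal/mol, so that the phenyl member lies 1.6 kcal/mol lower.

The reaction energies at ωB97M-V/def2-TZVP are -32.7 kcal/mol (the (methoxycarbonyl)methyl member) and -35.0 kcal/mol (the phenyl member): a difference of 2.3 kcal/mol, and the phenyl member lies lower.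

On paper, the phenyl member's reaction forwards and the (methoxycarbonyl)methyl member's backwards add up to an exchange, whose energy is the phenyl member's reaction energy less the (methoxycarbonyl)methyl member's.

The shifts from M06-2X/def2-TZVP to ωB97M-V/def2-TZVP are -1.2 kcal/mol (the (methoxycarbonyl)methyl member) and -1.9 kcal/mol (the phenyl member): the difference goes from -1.6 kcal/mol to -2.3 kcal/mol, a change of 0.7 kcal/mol.

For 278 pairs from 342 reactions of the class, this change of level shifts a reaction energy by 1.5 kcal/mol and the difference within a pair by 0.4 kcal/mol, median sizes; in eight pairs out of ten the difference changes by at most 0.6 kcal/mol; a lower member can be named at M06-2X/def2-TZVP in 182 pairs: at ωB97M-V/def2-TZVP the same member is lower in 168, the other in none, and the call is too close in 14; that count includes this pair.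

For one more pair from the class, estimate the difference at ωB97M-V/def2-TZVP by the one at M06-2X/def2-TZVP; eight times out of ten the two lie within 0.6 kcal/mol; the ranking is kept in 168 of 182 ranked pairs; for a single reaction energy the median shift is 1.5 kcal/mol, two times the difference's 0.4 kcal/mol or more; the 0.6 kcal/mol reflects how the differences scatter, not how accurate either level is.

This pair: a change of 0.7 kcal/mol in the difference, outside the 0.6 kcal/mol that covers eight pairs in ten; the ranking is the same both times: the phenyl member lies lower at M06-2X/def2-TZVP and at ωB97M-V/def2-TZVP.

How often such an estimate holds was counted on some computed cases of the class; for further cases it may hold less often.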